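`C[C@H:9]1[CH:6]=[C:2](c2ccc(C(F)(F)F)cc2)[CH2:8][C:3](=O)[O:7]1`

We start at C2, the one position that changes. Five groups are tried there: 4-(trifluoromethyl)phenyl, trifluoromethyl, bromo, chloro and 4-chlorophenyl.

Let us draw one member, `C[C@H:9]1[CH:6]=[C:2](c2ccc(C(F)(F)F)cc2)[CH2:8][C:3](=O)[O:7]1`. It is a six-membered ring of C9, C6, C2, C8, C3 and O7, with a methyl group on C9, a carbonyl oxygen on C3, and the ring's double bond between C2 and C6. All five members come apart the same way, and here is the change on the board: `C[C@H:9]1[CH:6]=[C:2](c2ccc(C(F)(F)F)cc2)[CH2:8][C:3](=O)[O:7]1>>C/[CH:9]=[CH:6]/[C:2](c1ccc(C(F)(F)F)cc1)=[CH2:8].O=[C:3]=[O:7]`.

Two bonds break, C8-C3 and C9-O7. C3 and O7 leave as carbon dioxide, and O7-C3 rises to a double bond. The four remaining ring carbons stay joined as a chain: C8-C2 rises to a double bond, C6-C9 rises to a double bond, and C2-C6 drops to a single bond.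

Where does the varied group sit relative to all this? C2 lies in neither breaking bond. It is bonded to C8, one end of C8-C3, and to C6, which is bonded to C9.

As drawn, the members fall into three groups. The 4-(trifluoromethyl)phenyl and 4-chlorophenyl members join C2 to a carbon of a phenyl ring. The bromo and chloro members put a single halogen atom on C2. The trifluoromethyl member joins C2 to a carbon bearing three fluorine atoms.

How high is the barrier for each, and what else changes from member to member along with it? We need one convention for the energies: what follows is electronic energy at ωB97M-V/def2-TZVP on geometries from B3LYP-D3(BJ)/def2-SVP in the gas phase wherever nothing else is named, with each barrier counted from the reactant at its lowest located minimum.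

Now the climb. The calculation ranks the five members in rising order of the barrier in electronic energy above the reactant at its lowest located minimum at ωB97M-V/def2-TZVP//B3LYP-D3(BJ)/def2-SVP in the gas phase: the 4-chlorophenyl member, 37.7 kcal/mol, and the 4-(trifluoromethyl)phenyl member, 38.3 kcal/mol, about the same; the chloro member, 40.4 kcal/mol, and the bromo member, 41.0 kcal/mol, about the same; the trifluoromethyl member, 45.0 kcal/mol. Across them we have a range of 7.3 kcal/mol between the lowest and the highest value of the barrier in electronic energy above the reactant at its lowest located minimum at ωB97M-V/def2-TZVP//B3LYP-D3(BJ)/def2-SVP in the gas phase in the series.

Now the reaction energies. The calculation sorts them in rising order of the reaction energy in electronic energy between the separate, relaxed molecules of the two sides at ωB97M-V/def2-TZVP//B3LYP-D3(BJ)/def2-SVP in the gas phase: the chloro member, 2.0 kcal/mol, and the bromo member, 2.1 kcal/mol, about the same; the 4-(trifluoromethyl)phenyl member, 3.3 kcal/mol, and the trifluoromethyl member, 3.4 kcal/mol, and the 4-chlorophenyl member, 3.6 kcal/mol, about the same.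

Does the reaction energy go along with the barrier here?

Among the five members, in four of the six pairs that differ in both, the lower barrier in electronic energy above the reactant at its lowest located minimum at ωB97M-V/def2-TZVP//B3LYP-D3(BJ)/def2-SVP in the gas phase goes with the higher reaction energy between the separate, relaxed molecules of the two sides, in the other two with the lower: the two do not go one way together; in two further pairs the barrier differs though the reaction energy does not.

We turn to the two bonds that break. One more convention comes with them: charges are IAO charges and bond orders are Wiberg bond orders in the IAO basis, at B3LYP-D3(BJ)/def2-SVP.

Where on the path does the saddle point stand? The transition state is central in all five members.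

Which of the two breaking bonds has come further at the transition state? At the transition state of the trifluoromethyl member, C9-O7 is further along than C8-C3. There, C9-O7 has made 72% of its change in bond order at the transition state of the trifluoromethyl member, and C8-C3 has made 37% of its change in bond order.

We can put a second case beside it. C9-O7 has made 73% of its change in bond order at the transition state of the 4-chlorophenyl member, and C8-C3 has made 27% of its change in bond order.

Now the distance across the carbon-carbon bond that breaks. The optimised structures have a C8-C3 distance of 1.70 Å at the transition state of the 4-(trifluoromethyl)phenyl member and a C8-C3 distance of 1.69 Å at the transition state of the 4-chlorophenyl member. Next come a C8-C3 distance of 1.74 Å at the transition state of the chloro member and a C8-C3 distance of 1.74 Å at the transition state of the bromo member. Then comes a C8-C3 distance of 1.77 Å at the transition state of the trifluoromethyl member.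

And the C8-C3 distance at the transition state, does it go along with the barrier?

Among the five members, in every pair that differs in both, the lower barrier in electronic energy above the reactant at its lowest located minimum at ωB97M-V/def2-TZVP//B3LYP-D3(BJ)/def2-SVP in the gas phase goes with the shorter C8-C3 distance at the transition state; in two further pairs the barrier differs though that distance does not.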